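How close can a forecast come to the barrier and the transition state of this step from the structures alone?

Let me take it in order, beginning with what the forecaster could see and what it could not. It had the two structures, the list of bonds that change, the level of theory and the medium. It had no number of the calculation: no energy, no length, no bond order. So everything it said had to come from reading the drawing, and that is where we start too.

Here is the reaction as drawn: `CC(=O)O[C:1]1=[CH:7][CH:3]=[CH:8][C@H:2]1[SiH:4](C)C>>CC(=O)O[C@:1]1([SiH:4](C)C)[CH:7]=[CH:3][CH:8]=[CH:2]1`.

On the left, the ring holds five carbons. C2 is the saturated one, and it carries the dimethylsilyl group. C1, its neighbour, carries the acetoxy group and stands in a double bond to C7, while C3 and C8 share the other double bond. On the right, C1 is the saturated carbon and carries both the acetoxy group and the silicon, and the double bonds lie between C7 and C3 and between C8 and C2. Reading across the arrow, Si4-C2 breaks and Si4-C1 forms in the same step. C1-C7 and C3-C8 each drop to a single bond, and C2-C8 and C7-C3 each rise to a double bond.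

As drawn, from left to right, this step is a [1,5]-sigmatropic shift of a silyl group around a cyclopentadiene ring.

The forecaster reasoned that silicon was large and soft and formed long bonds. It thought that such an atom could bridge two carbons comfortably, and that this should keep the barrier down next to a shift of hydrogen or of an alkyl group. It pictured the silicon sitting almost evenly over C1 and C2. Both partial bonds should then be stretched past an ordinary silicon-carbon single bond. The forecaster expected Si4-C1 and Si4-C2 to come out equally long, and it concluded that the transition state would be central. The forecaster argued that the acetoxy oxygen would be conjugated with the diene on the left, and that this conjugation would be lost on the right. It also reasoned that oxygen and silicon on one carbon would cost something. Both effects should add to what the same shift would cost in the ring lacking the acetoxy group.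

Now the calculation, one item at a time. Take the bond that has to break. The path opens with Si4-C2 at 1.93 Å at the reactant end of the path. The calculation continues with Si4-C2 at 2.25 Å at the transition state, and the forecast of 2.30 Å for Si4-C2 was 0.05 Å too long, which counts as a hit.

The forming bond is the other partner at silicon: the optimised structure has Si4-C1 at 2.21 Å, and the forecast of 2.30 Å for Si4-C1 was 0.09 Å too long, which counts as a hit. Si4-C1 at the transition state, 2.21 Å, is shorter than Si4-C2, 2.25 Å. The path closes with Si4-C1 at 1.98 Å at the product end of the path.

What does the motion across the saddle involve? The computed saddle has a single imaginary frequency of 292i cm-1. Of the stretching of the two forming and breaking bonds in the imaginary mode, Si4-C1 makes up 45%, and of the stretching of the two forming and breaking bonds in the imaginary mode, Si4-C2 makes up 55%.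

The next question needs a convention: bond orders are Wiberg bond orders in the IAO basis and charges are IAO charges. How far have the bonds come? Around silicon the calculation has a bond order of 0.39 for Si4-C1 at the transition state and a bond order of 0.35 for Si4-C2. Two of the ring bonds drawn single on the left of the arrow come with a bond order of 1.38 for C2-C8 and a bond order of 1.47 for C7-C3. The two drawn double there come with a bond order of 1.28 for C1-C7 and a bond order of 1.41 for C3-C8. Si4-C1 has covered 51% of the way to its product bond order, and Si4-C2 has covered 58% of the way to its product bond order. On average the two forming and breaking bonds stand at 54% of their change in bond order. The pair at silicon carries a synchronicity of 0.94 at the transition state. The blind forecast that the transition state would be central holds: the transition state is central. The path runs in one stage, and along the path Si4-C2 and Si4-C1 change together.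

Now the charges, each beside its partner on the path. For silicon the pair is Si4 with a charge of 0.98 e at the reactant end of the path and Si4 with a charge of 0.98 e at the transition state. For the carbon it leaves, the pair is C2 with a charge of -0.38 e at the reactant end of the path and C2 with a charge of -0.25 e at the transition state. For the carbon it reaches, the pair is C1 with a charge of 0.17 e at the reactant end of the path and C1 with a charge of 0.07 e at the transition state.

That leaves the energy. Unless something else is named, an energy here is an electronic energy at B3LYP-D3(BJ)/def2-SVP in the gas phase, and a barrier is counted from the minimum at the reactant end of the path. Overall the step carries a reaction energy of 8.0 kcal/mol in electronic energy between the minima at the two ends of the path at B3LYP-D3(BJ)/def2-SVP in the gas phase. The climb to the saddle comes out as a 16.3 kcal/mol barrier in electronic energy above the minimum at the reactant end of the path at B3LYP-D3(BJ)/def2-SVP in the gas phase. The blind forecast of 17.0 kcal/mol for the barrier in electronic energy above the minimum at the reactant end of the path at B3LYP-D3(BJ)/def2-SVP in the gas phase was 0.7 kcal/mol too high, which counts as a hit.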